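The forecaster's first thought, seeing `[H]/N=C(\C=C)C=C=O` next to `C=CC(=O)C=C=N`, is that a vinyl group should wander across a three-carbon unit as one piece. Let us put the labels on the board: `[H]/[N:4]=[C:1](/[CH:9]=[C:2]=[O:6])[CH:5]=C>>C=[CH:5][C:2](=[O:6])[CH:9]=[C:1]=[NH:4]`. The vinyl carbon C5 sits on the imine carbon C1 at the start. C9 joins C1 to the ketene carbon C2, which carries O6. In the product C5 is attached to C2, and C1 with N4 has become the cumulated end of the chain. What must happen is plain from the drawing: C1-C5 breaks, and C5-C2 forms.

Now the reasoning that leads to the estimates. The forecaster reasoned that the ketene carbon should be strongly electrophilic in the ketene plane. It reasoned that the lone pair on the imine nitrogen could push density through C1 toward the stretching bond. The forecaster concluded that the shift would escape the penalty of a closed four-electron cyclic array, since in-plane lone pairs and orthogonal ketene orbitals should be available. The vinyl group was thought to be a good migrating group, because its own pi system could stabilise partial charge on C5 in transit. The barrier was expected to lie clearly under that of a forbidden shift of a saturated alkyl group. As to geometry, the forecaster pictured C5 roughly midway between its old and its new partner in a four-membered arrangement with C1, C9 and C2. The forecaster judged the two ends of the reaction to be of like stability, so the two partial bonds should be of nearly equal length, and the transition state should lie centrally on the path.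

Let us turn to the computed path, beginning with geometry. The path has a single stage. We start with the bond that is given up: the optimised structures have C1-C5 at 1.49 Å at the reactant end of the path and then C1-C5 at 1.82 Å at the transition state. On that distance, the forecast of 1.95 Å for C1-C5 was 0.13 Å too long, which counts as a hit. The new bond comes next on the board, and the saddle point has C5-C2 at 1.73 Å, on its way to C5-C2 at 1.49 Å at the product end of the path. The blind forecast of 1.95 Å for C5-C2 at the transition state was 0.22 Å too long.

How far have the two bonds come in bond order? A word on definitions: bond orders are Wiberg bond orders in the IAO basis and charges are IAO charges, at B3LYP-D3(BJ)/def2-SVP. At the saddle point we find a C5-C2 bond order of 0.63 at the transition state and a C1-C5 bond order of 0.53. Expressed as progress, C5-C2 has covered 62% of the way to its product bond order, and C1-C5 has covered 49% of the way to its product bond order. For the pair, the two forming and breaking bonds have made 56% of their change in bond order on average, and the analysis assigns a synchronicity of 0.89 at the transition state. Where that places the saddle point on the path: the blind forecast that the transition state would be central holds: this is a central transition state.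

What remains is the height. Our convention: unless something else is named, an energy here is an electronic energy at M06-2X/def2-TZVP on geometries from B3LYP-D3(BJ)/def2-SVP in the gas phase, and a barrier is counted from the minimum at the reactant end of the path. Between the two minima the calculation finds a reaction energy in electronic energy between the minima at the two ends of the path at M06-2X/def2-TZVP//B3LYP-D3(BJ)/def2-SVP in the gas phase that comes to 4.6 kcal/mol. At this level, the step is more uphill than the forecaster's guess of like stability implied. The climb itself comes out as a barrier in electronic energy above the minimum at the reactant end of the path at M06-2X/def2-TZVP//B3LYP-D3(BJ)/def2-SVP in the gas phase that comes to 52.7 kcal/mol. For this last item, the blind forecast of 32.0 kcal/mol for the barrier in electronic energy above the minimum at the reactant end of the path at M06-2X/def2-TZVP//B3LYP-D3(BJ)/def2-SVP in the gas phase was 20.7 kcal/mol too low.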